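Question: which bonds are new and which are gone in the step `O=[C:7]=[CH:4]Cl.C1C[CH:2]=[CH:5]O1>>O=[C:7]1[C@H:4](Cl)[C@H:2]2CCO[C@@H:5]12`?

The step drawn here, read from left to right, is a [2+2] cycloaddition of a ketene with an alkene to a cyclobutanone.

The chlorine sits on C4 of the ketene, and the carbonyl oxygen sits on C7. The alkene is a five-membered ring with one oxygen in it, and its double bond lies within that ring. The ring oxygen sits on C5, and a ring methylene group stands next to C2. On the product side the two molecules are one bicyclic ketone, in which a four-membered ring shares an edge with the five-membered ring. Two bonds are new. C7-C5 forms between the carbonyl carbon and the carbon bearing the ring oxygen, and C4-C2 forms between the carbon bearing the chlorine and the other alkene carbon. C4-C7 drops to a single bond, and C5-C2 drops to a single bond. C4, C2 and C5 are drawn with a defined configuration in the product.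

Throughout this class two molecules become one; the level is B3LYP-D3(BJ)/def2-SVP in the gas phase, for geometries and harmonic frequencies too; each reaction energy is the difference between the separate, relaxed molecules of the two sides: what the product side has, less what the reactant side has; free energies are for ideal gases at 298.15 K, each species at 1 atm. For this step the calculation gives a reaction energy of -30.5 kcal/mol in electronic energy and of -13.7 kcal/mol in free energy: its correction is +16.8 kcal/mol. Two molecules end as one, so free motion has turned into vibration: the entropy term alone comes to +14.0 kcal/mol; the rest of the correction, +2.8 kcal/mol, is zero-point energy and thermal enthalpy. Over all 22,021 computed steps in which two molecules become one, whatever their class, none larger than 28 non-hydrogen atoms, the corrections have their median at +18.1 kcal/mol; +16.1 kcal/mol to +19.7 kcal/mol holds four in five; for a similar step of a class not counted here: add 18.1 kcal/mol to its electronic reaction energy; margin 2.0 kcal/mol. The margin is too narrow for some kinds of joining, though, whose correction is only about 15 kcal/mol. Narrowed to this class (85 counted steps) the median correction is +17.1 kcal/mol and four in five fall between +16.0 kcal/mol and +18.3 kcal/mol; the step told here stands inside that range. With the class known, add 17.1 kcal/mol to a further step's electronic reaction energy to get the one in free energy, with a margin of 1.2 kcal/mol (how far that range reaches from its median); the margins told here describe the correction's spread, not the reaction energy's accuracy. This step by the coarser rule: -12.4 kcal/mol, against -13.7 kcal/mol from the calculation, a gap of 1.3 kcal/mol, inside that rule's margin of 2.0 kcal/mol. Worked with the class's median, -30.5 kcal/mol plus 17.1 kcal/mol comes to -13.4 kcal/mol, 0.3 kcal/mol from the computed -13.7 kcal/mol, inside the class's margin of 1.2 kcal/mol; the nearer estimate is the class's.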